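`O[C:5](O)=[O:3].C=[CH:8][O:2]N`

Two hydroxyl groups sit on C5, the carbonyl carbon of carbonic acid, right next to the reacting oxygen O3, and an amino group sits on O2, the oxygen that carries the vinyl carbon C8, in the step `O[C:5](O)=[O:3].C=[CH:8][O:2]N>>C=[CH:8][O:3][C:5](O)(O)[O:2]N`. The steps of one class all share one pattern of changing bonds between the same elements; in this step two carbon-oxygen bonds form, a carbon-oxygen bond breaks and a carbon-oxygen double bond becomes a single bond; the members are steps that start from two molecules, taken from a public data set and computed anew. Membership goes by the changing bonds and by which of them share an atom, not by what else the molecules bear; the largest member has 10 non-hydrogen atoms.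

Carbonic acid brings its carbonyl group to the step, with C5 double-bonded to O3, so C5 holds three oxygens as drawn. The other molecule is a hydroxylamine with a vinyl group on its oxygen. C8 is the inner carbon of that vinyl group: it bears one hydrogen and the methylene end, which lies outside the reacting atoms. O2 bridges C8 and the amino nitrogen, and that nitrogen carries two hydrogens. Neither molecule has a formal charge. C5-O2 forms, O3-C8 forms, C8-O2 breaks, and C5-O3 drops to a single bond. At the saddle point the reacting atoms C5, O3, C8 and O2 form a ring of four atoms. In the product C5 bears four oxygens, O2, O3 and those of the two hydroxyl groups. O3 now links C5 to the vinyl group, and O2 now links C5 to the amino nitrogen.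

Geometries from B3LYP-D3(BJ)/def2-SVP; on them electronic energies in the gas phase, barriers from the separated molecules. This step's barrier reads 65.0 kcal/mol at B3LYP-D3(BJ)/def2-SVP and 66.8 kcal/mol at ωB97M-V/def2-TZVP, a move by +1.8 kcal/mol. Over 102 steps of the class, computed alike, that change has a median of +2.9 kcal/mol; its middle eight tenths run from +1.4 kcal/mol to +4.6 kcal/mol: this step lies inside that span. For a next step of this class computed alike, add the class's median to its barrier at B3LYP-D3(BJ)/def2-SVP and allow 1.7 kcal/mol either way for the barrier at ωB97M-V/def2-TZVP: in the class itself that held for eight of ten or more of the steps. This step's own barriers, 65.0 kcal/mol at B3LYP-D3(BJ)/def2-SVP and 66.8 kcal/mol at ωB97M-V/def2-TZVP, differ by 1.8 kcal/mol; with the median added the sum reads 67.9 kcal/mol and misses by 1.1 kcal/mol: within the allowance. This step is itself among the 102 steps counted.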